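Which bonds do you have to make, and which to break, in `CC(=O)[N-:6]/[N+:3](C)=[N:1]/C.C[C:4]([N+](=O)[O-])=[CH2:2]>>CC(=O)[N:6]1[N:3](C)[N:1](C)[CH2:2][C@@:4]1(C)[N+](=O)[O-]`? As drawn, from left to right, this step is a 1,3-dipolar cycloaddition of an azimine to an alkene. Two bonds form: N1-C2 joins one end nitrogen of the dipole to the methylene end of the alkene, and N6-C4 joins the other end nitrogen to the substituted alkene carbon. What do you lose? N1-N3 drops to a single bond, and C2-C4 drops to a single bond. Now look at the molecules one at a time. In `C/[N:1]=[N+:3](\C)[N-:6]C(C)=O` you see a chain of three nitrogens: N3 stands in the middle with a methyl group and the formal positive charge, N1 is double-bonded to it and carries a methyl group, and N6 carries an acetyl group and the formal negative charge. And the alkene, `[CH2:2]=[C:4](C)[N+](=O)[O-]`? C2 is a methylene end with two hydrogens, and C4 bears a methyl group and a nitro group. On the right-hand side, `CC(=O)[N:6]1[N:3](C)[N:1](C)[CH2:2][C@@:4]1(C)[N+](=O)[O-]` is a five-membered ring of three nitrogens and two carbons. The formal charges on N6 and N3 are gone. C4 is a stereocentre, drawn with one configuration. One set of geometries, optimised at B3LYP-D3(BJ)/def2-SVP, serves both levels; a reaction energy is the difference between the separate, relaxed molecules of the two sides; all energies are electronic energies in the gas phase. This step's reaction energy reads -48.9 kcal/mol at B3LYP-D3(BJ)/def2-SVP and -50.2 kcal/mol at ωB97M-V/def2-TZVP, a shift of -1.3 kcal/mol. Within the class, over 232 counted steps, the shift has a median of -1.5 kcal/mol, eight of ten from -2.9 kcal/mol to -0.2 kcal/mol; this step is among those counted and lies inside that span. As to a further step of the class, take 1.5 kcal/mol off the value at B3LYP-D3(BJ)/def2-SVP, and the result estimates its reaction energy at ωB97M-V/def2-TZVP, allowing 1.4 kcal/mol, as far as that span reaches from the median; that margin is on the change of level alone. Worked on this step, -48.9 kcal/mol less 1.5 kcal/mol makes -50.4 kcal/mol, where ωB97M-V/def2-TZVP gives -50.2 kcal/mol; 0.2 kcal/mol apart, inside the margin.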